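The forecaster had the structures and the bonds that change to work from, and it could see no number of the calculation. The reaction as drawn is `[C@H]12CCC(=C)[C@H]3[C@]45[C@](O4)([C@H]([C@@H:1]([C@H:8]5[O:5][C:2](=[O:9])C)C)Cl)[C@@H](OC(=O)C)[C@@]([C@@H]3C1=C(C)C(O2)=O)(C)O>>CC1=C2[C@@H]3[C@@H](C(=C)CC[C@@H]2OC1=O)[C@]12O[C@]2([C@H]([C@@]3(C)O)OC(C)=O)[C@H]([C:1](=[CH:8]1)C)Cl.[C:2](C)([OH:9])=[O:5]`.

What can be read off the drawing? The reactant holds a five-membered ring fused to an epoxide. In that ring C8 carries an acetate through O5, and its neighbour C1 carries H1 and a methyl group. O9 is the carbonyl oxygen of that acetate, on C2. Between the two sides O9-H1 forms, while C8-O5 and C1-H1 break. C2-O9 drops to a single bond, O5-C2 becomes double, and C1-C8 becomes a double bond. Read left to right, the step is a loss of acetic acid from an acetate.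

What should the transition state look like? The forecaster pictured O9 reaching across to take H1 from C1 in a single step. It reasoned that the breaking of C8-O5 would outrun the proton transfer. C8 should then carry some positive charge, and the acetate should carry some negative charge. The forecaster judged that C8 had no stabilising group. It thought the neighbouring carbon with the epoxide oxygen would withdraw electrons and disfavour that positive charge.

How hard should the step be? The forecaster reasoned that nothing would stabilise charge in the gas phase, so the barrier should get no help from its surroundings.

How long should the breaking bonds be? The forecaster expected C8-O5 to be stretched but not to an extreme, since the withdrawing neighbour would resist full ionisation. It expected C1-H1 to be clearly elongated, with H1 nearer C1 than O9 or about equally far from both.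

Now the energies. Counting starts at the minimum at the start of the path, in gas-phase electronic energy. Both energies and geometries come from a neural network potential named OrbMol v2. The potential approximates ωB97M-V/def2-TZVPD. Each electronic energy includes a correction from a small network trained on similar steps at the potential's target DFT level.

The step as a whole carries a reaction energy of 10.0 kcal/mol from the first minimum to the last, the products staying together as one complex.

Next, the climb. The calculation arrives at a barrier that comes to 51.6 kcal/mol. The blind forecast of 48.0 kcal/mol for the barrier lies 3.6 kcal/mol under the calculated value. One initial conformer stands behind the barrier.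

How far have the bonds changed at the saddle point? Wiberg bond orders are those of GFN2-xTB.

At the acetate, the computed structure shows a bond order of 1.42 for C2-O9 in the transition state and a bond order of 1.47 for O5-C2. In the ring, the calculation returns a bond order of 1.37 for C1-C8.

What of the new bond to H1? The transition state has an O9-H1 length of 1.26 Å at the saddle point and a bond order of 0.41 for O9-H1. The acid on the product side has an O9-H1 distance of 0.98 Å at the product end.

Now the bond to the departing oxygen. The transition state gives it a bond order of 0.32 for C8-O5 in the transition state. In length, the calculation shows C8-O5 at 1.44 Å at the path's start and C8-O5 measuring 1.96 Å at the saddle. The forecast of 2.20 Å for C8-O5 is 0.24 Å longer than the calculated value.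

Then the bond that gives up H1. The transition state gives it a bond order of 0.38 for C1-H1. In length, the computed structures have C1-H1 measuring 1.09 Å at the reactant end of the path and C1-H1 measuring 1.36 Å in the transition state. The forecast of 1.30 Å for C1-H1 is 0.06 Å shorter than the calculated value. Zero-point energy is left out of the electronic energies, and a hydrogen moves in this step.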